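I begin with what the forecaster could see. It saw the structures, the bonds that change, the level and the medium. It saw no number from the calculation. So I set the drawing down and read it as it did.

`Fc1ccc(cc1)/[N:1]=[CH:6]/c1c(-c2ccc(nc2)Cl)cccc1.C1CCC[C:9]([N:5]2CCC[C@H]2[C:8](=O)[OH:2])=[CH:10]1>>C1CCC/[C:9](=[N+:5]2/[C@@H](CCC2)[C:8](=O)[O-:2])[C@H:10]1[C@H:6](c1c(-c2cnc(Cl)cc2)cccc1)[NH:1]c1ccc(cc1)F`

The change drawn is an addition of a proline enamine to an imine.

I read the reactants. C6 is double-bonded to N1. C10 is double-bonded to C9, and C9 is single-bonded to N5 of the proline ring. H2 is bonded to O2 of the acid group at C8. Now the product. C6-C10 is a new bond, N1-H2 is a new bond, and H2-O2 is lost. N5-C9 turns into a double bond. C9-C10 turns into a single bond, and so does N1-C6. In the product N5 bears a positive charge and O2 a negative one.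

Next comes the forecaster's reasoning. The forecaster pictured C10 attacking C6 with the acid handing H2 to N1. The forecaster judged the imine only moderately electrophilic. The forecaster reasoned that protonation would activate it. The forecaster argued that charge separation would be costly in the gas phase. It thought the carboxylate and the developing iminium would stay close enough to compensate. The forecaster concluded that the barrier would be mostly electronic, with some cost for ordering the cyclic array.

Then the proton. The forecaster reasoned that negative charge would gather on N1 as C10 approached. It reasoned that N1 would grow sharply more basic. The proton should then have moved a good distance toward N1. The forecaster expected H2 slightly past the middle between O2 and N1, closer to N1. It expected a stretched H2-O2 and a forming N1-H2, each at a length it named.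

I turn to the calculation.

Behind both energies and geometries stands OrbMol v2, a neural network potential.

Energies are gas-phase free energy (low modes after Grimme, 298 K, 1 atm), measured from the two partners' complex.

I take the height of the step. The calculation arrives at a barrier that comes to 16.6 kcal/mol. The barrier counts from one conformer and arrangement of the partners, and a lower one is not ruled out.

The blind forecast of 14.0 kcal/mol for the barrier was 2.6 kcal/mol too low.

I compare the two sides of the step. Between them stands a reaction energy of -0.9 kcal/mol between the path's two minima.

I go to the carbon-carbon bond. The product has C6-C10 of length 1.57 Å at the path's product end. The computed saddle point has C6-C10 measuring 2.36 Å at the transition state.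

Now I need a measure for each changing bond. The Wiberg bond orders are those of GFN2-xTB. The forming bond shows a bond order of 0.26 for C6-C10 at the saddle point.

I look at the enamine unit. The saddle point carries a bond order of 1.44 for C9-C10 and a bond order of 1.33 for N5-C9.

I look at the imine and the acid group. Here the saddle point has a bond order of 1.41 for N1-C6 and a bond order of 1.42 for O2-C8.

I come to the proton, oxygen side. The saddle point has a bond order of 0.09 for H2-O2. The reactant has H2-O2 at 0.98 Å at the reactant end of the path. The computed saddle point has H2-O2 of length 1.66 Å in the transition state.

The forecast of 1.30 Å for H2-O2 came out 0.36 Å too short.

I finish on the nitrogen side. The saddle point has a bond order of 0.80 for N1-H2. The product has N1-H2 at 1.02 Å at the path's product end. The computed saddle point has N1-H2 of length 1.05 Å at the saddle.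

The guess of 1.20 Å for N1-H2 came out 0.15 Å too long. The potential approximates ωB97M-V/def2-TZVPD. A shift fitted to DFT on steps of this kind lowered the energy of the saddle point by three tenths of a kcal/mol.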